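What sits on the reacting atoms? The drawing has to be read before anything else can be claimed: `CC(C)/[CH:3]=[S+:7]/[O-:1].CC(=O)[C:2](C)=[CH2:8]>>CC(=O)[C@:2]1(C)[O:1][S:7][C@@H:3](C(C)C)[CH2:8]1`. C3 carries an isopropyl group and one hydrogen, and it is double-bonded to S7, which bears O1. C2 carries a methyl group and an acetyl group, while C8 is a plain methylene end. As drawn, from left to right, this step is a 1,3-dipolar cycloaddition of a sulfine (a thiocarbonyl oxide) to an alkene.

What must change? Two new bonds form, C3-C8 and O1-C2, and C3-S7 and C8-C2 each drop to a single bond. A ring of five atoms closes: O1, S7, C3, C8 and C2. C2 ends up bearing the acetyl group, the methyl group and the ring oxygen. The transition state in question is exo, with the acetyl carbonyl group s-cis to the reacting C8-C2 double bond.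

What height of barrier would one expect from this alone? The forecaster reasoned that a sulfine would be a moderately activated dipole and that this alkene would be a sluggish partner. It expected the new bond at C2 to be hampered by the quaternary centre. The forecaster argued that the isopropyl group on C3 would hinder the other new bond as well. And the overall energy? The forecaster reasoned that trading two pi bonds for two single bonds would be strongly favourable. It expected that gain to be tempered by the lost stabilisation of the dipole, a weak oxygen-sulfur ring bond and the quaternary centre.

A sceptic now needs a convention before any number means anything. Barriers are counted from the separated molecules; unless something else is named they are given in electronic energy, in the gas phase, at ωB97M-V/def2-TZVP//B3LYP-D3(BJ)/def2-SVP. For this saddle point the calculation finds a 13.8 kcal/mol barrier in electronic energy above the separated molecules at ωB97M-V/def2-TZVP//B3LYP-D3(BJ)/def2-SVP in the gas phase. The blind forecast of 18.0 kcal/mol for the barrier in electronic energy above the separated molecules at ωB97M-V/def2-TZVP//B3LYP-D3(BJ)/def2-SVP in the gas phase lies 4.2 kcal/mol over the calculated value.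

Does the answer depend on where the count starts? The two partners also form a complex, and from that minimum the climb comes out as a 19.9 kcal/mol barrier in electronic energy above the complex of the two partners at ωB97M-V/def2-TZVP//B3LYP-D3(BJ)/def2-SVP in the gas phase.

How far does the number move when the geometries stay fixed and only the method changes? With the saddle point and the minima on both sides kept as optimised at B3LYP-D3(BJ)/def2-SVP, the barrier in electronic energy above the separated molecules in the gas phase comes to 2.1 kcal/mol at B3LYP-D3(BJ)/def2-SVP, 7.5 kcal/mol at M06-2X/6-311+G(d,p), 10.2 kcal/mol at PBE0-D3(BJ)/def2-TZVP and 13.8 kcal/mol at ωB97M-V/def2-TZVP. Each shift can be asked about on its own. In electronic energy in the gas phase, the change from B3LYP-D3(BJ)/def2-SVP to M06-2X/6-311+G(d,p)//B3LYP-D3(BJ)/def2-SVP raises the barrier, counted from the separated molecules, by 5.4 kcal/mol. In electronic energy in the gas phase, the change from B3LYP-D3(BJ)/def2-SVP to PBE0-D3(BJ)/def2-TZVP//B3LYP-D3(BJ)/def2-SVP raises the barrier, counted from the separated molecules, by 8.2 kcal/mol.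

Where does the step lead? The path ends with a reaction energy of -31.7 kcal/mol in electronic energy between the minima at the two ends of the path at ωB97M-V/def2-TZVP//B3LYP-D3(BJ)/def2-SVP in the gas phase. The same two minima also carry a reaction energy of -35.7 kcal/mol in electronic energy between the minima at the two ends of the path at B3LYP-D3(BJ)/def2-SVP in the gas phase. The separate molecules give a reaction energy of -38.1 kcal/mol in electronic energy between the separate, relaxed molecules of the two sides at ωB97M-V/def2-TZVP//B3LYP-D3(BJ)/def2-SVP in the gas phase. The blind forecast of -25.0 kcal/mol for the reaction energy in electronic energy between the separate, relaxed molecules of the two sides at ωB97M-V/def2-TZVP//B3LYP-D3(BJ)/def2-SVP in the gas phase lies 13.1 kcal/mol over the calculated value.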